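Let us put the step on the board and read it from left to right: `N#CC/[N:3]=[CH:6]/[C:2](C(F)(F)F)=[N+:7]=[N-:1]>>N#CC[n:3]1[cH:6][c:2](C(F)(F)F)[n:7][n:1]1`. As drawn, from left to right, this step is a ring closure of an alpha-diazoimine to a 1,2,3-triazole.

The forecaster reasoned that the lone pair of the imine nitrogen N3 would reach the terminal nitrogen N1 of the diazo group and close the ring in one motion. We can follow that on the drawing. N3 carries the cyanomethyl group and is double-bonded to C6. C6 is joined to C2, and C2 bears the trifluoromethyl group and the diazo unit, with N7 attached to C2 and N1 at the end. N3 stands at one end of this chain and N1 at the other, so the new bond N3-N1 closes the ring. The product as drawn has a five-membered ring with three adjacent nitrogens. In the drawing one bond forms and none breaks.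

Now the substituents. The trifluoromethyl group was thought to pull electron density out of the diazo unit. The forecaster reasoned that this pull would make N1 a better acceptor and should lower the barrier. The cyanomethyl group should dampen the nucleophilicity of N3 somewhat, but its effect should be minor. The forecaster argued that the driving force should be very large, since the reactant would be a fairly reactive diazo compound and the product a stabilised ring. It concluded that the transition state should resemble the open chain much more than the ring, and that the new bond would still be long. It therefore expected an early transition state. It also reasoned that part of the cost would be rotating the reactant from its extended minimum into a folded arrangement. From these arguments the forecaster inferred a figure for the barrier and a distance for the forming bond.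

Let us turn to the calculation. It locates a transition state with a single imaginary frequency of 168i cm-1. The optimised structure has N3-N1 measuring 2.22 Å at the transition state. The forecast of 2.05 Å for N3-N1 proved 0.17 Å too short. The closed ring then has N3-N1 measuring 1.35 Å at the product end of the path.

What about the energies? Unless something else is named, an energy here is an electronic energy at ωB97M-V/def2-TZVP on geometries from B3LYP-D3(BJ)/def2-SVP in the gas phase and a barrier is counted from the reactant at its lowest located minimum. Across the whole step we have a -21.3 kcal/mol reaction energy between the reactant and the product, each at its lowest located minimum, in electronic energy at ωB97M-V/def2-TZVP//B3LYP-D3(BJ)/def2-SVP in the gas phase. For the ring closure itself we have a barrier that comes to 9.9 kcal/mol above the reactant at its lowest located minimum, in electronic energy at ωB97M-V/def2-TZVP//B3LYP-D3(BJ)/def2-SVP in the gas phase. The blind forecast of 14.0 kcal/mol for the barrier in electronic energy above the reactant at its lowest located minimum at ωB97M-V/def2-TZVP//B3LYP-D3(BJ)/def2-SVP in the gas phase proved 4.1 kcal/mol too high.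

How far have the bonds come at the transition state? By bond order is meant the Wiberg bond order in the IAO basis, by charge the IAO charge, at B3LYP-D3(BJ)/def2-SVP. On the board we can now write N3-N1 with a bond order of 0.34 at the transition state, C6-C2 with a bond order of 1.19 and N3-C6 with a bond order of 1.72. In the diazo unit we find N7-N1 with a bond order of 2.23. Along the path the bonds change in one stage. N3-N1 has made 24% of its change in bond order at the transition state. The blind forecast that the transition state would be early holds: this is an early transition state.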